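Reactant end of the path, and I start with what is drawn. The step as drawn: `Clc1cccc([N:4]=[N+:3]=[N-:2])c1.FC(F)(F)OC[C:1]#[CH:8]>>FC(F)(F)OC[c:1]1[n:2][n:3][n:4](-c2cccc(Cl)c2)[cH:8]1`. Two molecules go in and one comes out. On the left I see a chain of three nitrogens, N4, N3 and N2. N4 carries a benzene ring, and that ring carries a chlorine. N3 bears a formal positive charge, N2 a formal negative charge. The other molecule has a triple bond between C1 and C8. C8 carries a hydrogen. C1 carries a methylene group, and that methylene is joined to an oxygen bearing the trifluoromethyl group. At this end of the path, N4 and C8 are unbonded, and so are N2 and C1.

The step drawn here, read from left to right, is a 1,3-dipolar cycloaddition of an azide to an alkyne.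

Now I read the right-hand side. N4-C8 forms. N2-C1 forms. Those are the two new bonds, and each joins the nitrogen chain to the carbon pair. The drawn product has a new five-membered ring, built from three nitrogens and two carbons. The chlorinated benzene ring stays on N4. The methylene stays on C1, and the hydrogen stays on C8. That fixes my map of the atoms.

Two things stay open for me: how high the path climbs, and where along it the top stands. I will take each when I reach it. I need the conventions in place now. Energies are given in electronic energy at B3LYP-D3(BJ)/def2-SVP in the gas phase and a barrier is counted from the complex of the two partners, unless something else is named. Likewise, bond orders are Wiberg bond orders in the IAO basis and charges are IAO charges.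

I take the pairs N4 with C8 and N2 with C1, and I follow them along the path. 24% of the way along the stretch of the path in which the bonds change, the electronic energy at B3LYP-D3(BJ)/def2-SVP in the gas phase lies 17.0 kcal/mol above the complex of the two partners; N4-C8 measures 2.26 Å (bond order 0.20), N2-C1 measures 2.28 Å (0.20).

Where does the transition state lie? The transition state is reached at 32% of the stretch of the path in which the bonds change.

How high does it stand? The calculation finds a barrier that comes to 17.5 kcal/mol above the complex of the two partners, in electronic energy at B3LYP-D3(BJ)/def2-SVP in the gas phase. Right beside it stands a barrier that comes to 21.6 kcal/mol above the complex of the two partners, in electronic energy at ωB97M-V/def2-TZVP//B3LYP-D3(BJ)/def2-SVP in the gas phase.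

Is this transition state early or late? Early or late is judged here by the bond orders: on average the two forming bonds have come 22% of their way at the transition state (early under 40%, late over 60%), which makes it early; the place on the way, in per cent of the stretch, is a second measure. The path runs in one stage.

Then I return to N4-C8 and N2-C1. 76% of the way along the stretch of the path in which the bonds change, the electronic energy at B3LYP-D3(BJ)/def2-SVP in the gas phase lies 16.9 kcal/mol below the complex of the two partners; N4-C8 measures 1.72 Å (bond order 0.89), N2-C1 measures 1.60 Å (0.98). From the point at 76% of that stretch the energy has 51.2 kcal/mol yet to fall to the minimum at the product end of the path. The step comes with a -68.1 kcal/mol reaction energy between the minima at the two ends of the path, in electronic energy at B3LYP-D3(BJ)/def2-SVP in the gas phase.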